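A: Take the bonds in `n1(CCC(C)C)c(c(C2Nc3c(S(N=2)(=O)=O)[cH:3][cH:9]s3)c(O)c2c1cccc2)=O.F[C:8](F)F>>c12ccccc1n(CCC(C)C)c(c(C1NC3S[CH:9][C@H:3](C=3S(N=1)(=O)=O)[C:8](F)(F)F)c2O)=O`: C3-C8 forms, and the drawing shows no bond breaking. C3-C9 falls to a single bond.

B: What sits on those atoms?

A: The substrate holds a five-membered ring with one sulfur. C3 and C9 are its two carbons that carry hydrogen, and C9 is bonded to the sulfur. The ring carbon next to C3 bears the sulfonyl group, and the remaining ring carbon bears the ring nitrogen. C8 is the carbon of the trifluoromethyl radical, with its three fluorines.

B: And on the other side?

A: In the product, C3 holds a hydrogen and the trifluoromethyl group, and C9, bonded to sulfur, is the radical carbon. The double bond of the ring now lies between the carbons bearing sulfonyl and nitrogen. The rest of the substrate is drawn the same on both sides. What happens here is an attack of a small carbon radical on a ring carbon of a five-membered aromatic ring.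

B: How close do C3 and C8 come at the saddle point?

A: The computed structure has C3-C8 measuring 2.21 Å at the transition state, and beside it stands C3-C8 measuring 1.53 Å at the end of the path.

B: And how far has the ring bond changed at that point?

A: The three structures have C3-C9 measuring 1.35 Å at the start of the path, C3-C9 measuring 1.38 Å at the saddle point and C3-C9 measuring 1.50 Å at the product end of the path.

B: How high is the barrier, then?

A: Now the energies: barriers count from the isolated molecules, as gas-phase electronic energy. A neural network potential named OrbMol v2 yielded the structures and energies. The computation shows a barrier that comes to 4.7 kcal/mol. The barrier belongs to a single initial conformer.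

B: And what separates the two sides?

A: The step comes out with a reaction energy of -25.4 kcal/mol between the separate, relaxed molecules of both sides. The potential stands in for ωB97M-V with def2-TZVPD. To match DFT on like steps, the energy of the separated reactants was raised by four tenths of a kcal/mol.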